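Seeing `C[CH2:6][N:2](O)[CH:5]=[O:3]>>C/[CH:6]=[N:2]\O.[CH2:5]=[O:3]`, the forecaster thought of a concerted fragmentation. It reasoned that N2-C5 would break as H6 migrated from C6 to C5. As drawn, N2 of the reactant carries three groups: a hydroxyl group, the formyl carbon C5 with its oxygen O3, and the carbon C6 of an ethyl group. H6 is one of the hydrogens on C6. In the products, C5-H6 is a new bond, C6-H6 and N2-C5 are lost, and C6-N2 has risen to a double bond. That makes one bond formed and two broken.

The forecaster reasoned that H6, C6, N2 and C5 would make up a four-membered ring in the transition state. It judged four-center hydrogen shifts of this kind to be strongly disfavoured. The angles at the moving hydrogen should be far from linear, and the orbital overlap should be poor. Loss of the amide link should cost energy on top. The forecaster expected all of this to show in the barrier.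

The forecaster expected H6 to sit close to midway between C6 and C5. The two carbons would be held close by the short nitrogen bridge. The forecaster expected C5-H6 to be somewhat stretched. C6-H6 should be similarly stretched and a bit the shorter of the two. The step was expected to cost energy, which should push the transition state slightly toward the products. The forecaster judged that the geometry of the moving hydrogen would outweigh that push. The forecaster concluded that the transition state would be central.

Energies come next. Unless something else is named, an energy here is an electronic energy at ωB97M-V/def2-TZVP on geometries from B3LYP-D3(BJ)/def2-SVP in the gas phase, and a barrier is counted from the minimum at the reactant end of the path. The step as a whole carries a reaction energy of 27.8 kcal/mol in electronic energy between the minima at the two ends of the path at ωB97M-V/def2-TZVP//B3LYP-D3(BJ)/def2-SVP in the gas phase. The climb itself comes out as a barrier in electronic energy above the minimum at the reactant end of the path at ωB97M-V/def2-TZVP//B3LYP-D3(BJ)/def2-SVP in the gas phase that comes to 79.4 kcal/mol. The blind forecast of 57.0 kcal/mol for the barrier in electronic energy above the minimum at the reactant end of the path at ωB97M-V/def2-TZVP//B3LYP-D3(BJ)/def2-SVP in the gas phase came out 22.4 kcal/mol too low.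

The geometry follows, beginning with the bond that forms, C5-H6. The path closes with C5-H6 measuring 1.12 Å at the product end of the path, and the optimised transition state has C5-H6 measuring 1.27 Å at the transition state. The forecast of 1.42 Å for C5-H6 came out 0.15 Å too long. The bond that breaks on the same hydrogen is C6-H6. The optimised structures show C6-H6 measuring 1.10 Å at the reactant end of the path and C6-H6 measuring 1.53 Å at the transition state. The forecast of 1.38 Å for C6-H6 came out 0.15 Å too short. Set side by side, C6-H6 at the transition state, 1.53 Å, is longer than C5-H6, 1.27 Å. The other bond that breaks is N2-C5, and the computed geometries have N2-C5 measuring 1.35 Å at the reactant end of the path and N2-C5 measuring 1.72 Å at the transition state.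

What kind of path joins these geometries? The path runs in one stage. Along the path C6-H6 and N2-C5 change together.

Bonding and charge need a convention: bond orders are Wiberg bond orders in the IAO basis and charges are IAO charges, at B3LYP-D3(BJ)/def2-SVP. How does charge move among the reacting atoms? The computed structures show H6 with a charge of 0.14 e at the reactant end of the path and H6 with a charge of 0.10 e at the transition state. The carbon that gives up the hydrogen appears as C6 with a charge of -0.12 e at the reactant end of the path and C6 with a charge of 0.10 e at the transition state. The pair for the nitrogen is N2 with a charge of 0.02 e at the reactant end of the path and N2 with a charge of -0.15 e at the transition state. The formyl carbon gives the pair C5 with a charge of 0.26 e at the reactant end of the path and C5 with a charge of 0.18 e at the transition state.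

Around H6 the computed structure has a C5-H6 bond order of 0.56 and a C6-H6 bond order of 0.29. Across the two bonds that break, the bond order of C6-H6 at the transition state, 0.29, is smaller than that of N2-C5, 0.61. The bond that rises to a double bond has a C6-N2 bond order of 1.16 at the transition state, and the carbonyl, drawn double on both sides, has a C5-O3 bond order of 1.57.

How far have the bonds come? C5-H6 has made 61% of its change in bond order, and C6-H6 has made 70% of its change in bond order. For the bond to the formyl carbon, N2-C5 has made 52% of its change in bond order. On average the three forming and breaking bonds stand at 61% of their change in bond order. The blind forecast that the transition state would be central does not hold: this is a late transition state.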